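Which groups sit on the reacting atoms of `CC1(C)[CH:3]=[CH:8][C:5]1(C)[OH:6]>>CC1(C)[CH:3]([OH:6])[CH:8]=[C:5]1C`? C5 carries a methyl group and the hydroxyl group with O6, and C3 and C8 each carry one hydrogen. The steps classed with this one are steps that start from one molecule, taken from two public data sets and computed anew; they share one pattern of bonds with it: a carbon-oxygen bond forms, a carbon-oxygen bond breaks, a carbon-carbon single bond becomes a double bond and a carbon-carbon double bond becomes a single bond. In the steps of one class the same bonds change and the same ones share an atom; the members have at most 10 non-hydrogen atoms.

What is the reactant? It is a tertiary allylic alcohol built on a four-membered carbon ring that has one double bond, the one between C3 and C8. C5 is the alcohol carbon and stands next to C8. The fourth member of the ring is an unlabelled carbon with two methyl groups, bonded to both C3 and C5.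

Which bonds change? C5-O6 breaks and C3-O6 forms, which carries the hydroxyl group from C5 to C3. C8-C3 drops to a single bond, and C5-C8 rises to a double bond.

Which atoms take part at the saddle point? There C3, C8, C5 and O6 form a ring of four atoms.

What is new in the product? It is an isomeric secondary alcohol: C3 now bears the hydroxyl group and a hydrogen, and C5, with its methyl group, is now a carbon of the double bond.

Counted from the minimum at the reactant end of the path: electronic energies, gas phase, geometries from B3LYP-D3(BJ)/def2-SVP throughout.

This step's barrier reads 74.4 kcal/mol at M06-2X/def2-TZVP and 70.0 kcal/mol at ωB97M-V/def2-TZVP, a move by -4.4 kcal/mol. The 302 steps of its class computed alike show -3.6 kcal/mol in the median for that change, eight of ten between -4.7 kcal/mol and -2.9 kcal/mol: this step lies inside that span. For a next step of this class computed alike: add the class's median to the barrier at M06-2X/def2-TZVP and allow for 1.1 kcal/mol: in eight of ten or more of these steps the sum lay that near the barrier at ωB97M-V/def2-TZVP. Taken as it is, this step's barrier at M06-2X/def2-TZVP misses the one at ωB97M-V/def2-TZVP by 4.4 kcal/mol; the class's median added gives a sum of 70.8 kcal/mol, 0.8 kcal/mol away: within the allowance. This step belongs to the 302 steps counted.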